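`C[N:9]([C:1](c1cccc(C#N)c1)=[O:2])[SiH:3](C)C>>C/[N:9]=[C:1](\c1cccc(C#N)c1)[O:2][SiH:3](C)C`

`C[N:9]([CH:1]=[O:2])[SiH:3](C)C>>C/[N:9]=[CH:1]/[O:2][SiH:3](C)C`

One class holds both reactions shown: taken from left to right as drawn, either one is a 1,3-shift of a silyl group from nitrogen to oxygen.

The two structures differ at a single place: C1 bears a 3-cyanophenyl group in the 3-cyanophenyl member and a hydrogen atom in the hydrogen member. The left-hand side of the 3-cyanophenyl member is a benzamide with a cyano group on the ring, and the left-hand side of the hydrogen member is a formamide. In both, C1 is a carbonyl carbon, double-bonded to O2 and single-bonded to N9, and the nitrogen N9 bears a methyl group and the dimethylsilyl group through Si3. The right-hand side of each member is a silyl imidate, an isomer of the molecule on its left. It has the bond Si3-O2, which is absent on the left-hand side, and Si3-N9 is lost. N9-C1 rises to a double bond, and C1-O2 drops to a single bond. The changed group stands on C1 on both sides, directly on an atom whose bonds change, with N9 and O2 as its neighbours there. Si3 lies two bonds from C1 on either side, through N9 on the left and through O2 on the right. In the 3-cyanophenyl member one ring carbon is joined to C1, and the cyano group stands meta to that carbon, further off from the atoms whose bonds change.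

Structures are not part of the comparison: reactants and products are the gas-phase ones in both media; neither the kind of energy nor the level changes: each number is an electronic reaction energy at B3LYP-D3(BJ)/def2-SVP; a reaction energy is, for both members, the difference between the reactant and the product, each at its lowest located minimum, left-hand side subtracted from right-hand side; two reaction energies within 1.0 kcal/mol of each other are too close to call; otherwise the more negative one is named as the lower. The 3-cyanophenyl member has a reaction energy of 3.4 kcal/mol in the gas phase, the hydrogen member one of 4.7 kcal/mol; the 3-cyanophenyl member's reaction energy is the lower of the two, by 1.3 kcal/mol. For the reaction energy in a conductor-like polarizable continuum model of acetonitrile the calculation returns 6.0 kcal/mol for the 3-cyanophenyl member and 6.7 kcal/mol for the hydrogen member; neither is named as the lower, since 0.7 kcal/mol is too close to call. The difference, the hydrogen member's reaction energy less the 3-cyanophenyl member's, is itself a reaction energy: that of a formal exchange, the hydrogen member's reaction run forwards and the 3-cyanophenyl member's run backwards. The 3-cyanophenyl member's reaction energy shifts by +2.6 kcal/mol between the gas phase and the conductor-like model of acetonitrile; the hydrogen member's shifts by +2.0 kcal/mol; the difference was +1.3 kcal/mol and becomes +0.7 kcal/mol: a change of 0.6 kcal/mol. Within the class (216 counted pairs from 160 reactions), by size, reaction energies shift by 2.0 kcal/mol in the median and differences change by 0.4 kcal/mol; eight in ten differences change by no more than 0.6 kcal/mol; a lower member is named in the gas phase in 95 pairs; in the conductor-like model of acetonitrile that member stays lower in 68, gives way in none, and the call is too close in 27; this pair is part of that count. For one more pair from the class, take the difference in the conductor-like model of acetonitrile to be its value in the gas phase: within 0.6 kcal/mol of that value eight times out of ten; of the 95 ranked pairs the ranking survives in 68; one reaction energy alone shifts by 2.0 kcal/mol in the median, at least double the 0.4 kcal/mol of a difference; agreement between the two settings is counted; the accuracy of the continuum model is a separate matter. This pair's own difference changes by 0.6 kcal/mol between the two settings, within the rule's 0.6 kcal/mol; in the gas phase the lower reaction energy belongs to the 3-cyanophenyl member; in the conductor-like model of acetonitrile the call is too close.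

How often such an estimate holds was counted on some computed cases of the class; for further cases it may hold less often.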